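Student: When `CCOC(=O)C#[N+][O-]` meets `C=CCOC`, what happens along the way to the ring, and where does the top of the hill lie?

Tutor: Let us start at the reactant end, with the two molecules still as drawn. The labelled reaction is `CCOC(=O)[C:9]#[N+:3][O-:8].COC[CH:1]=[CH2:2]>>CCOC(=O)[C:9]1=[N:3][O:8][CH2:2][C@H:1]1COC`. In `CCOC(=O)[C:9]#[N+:3][O-:8]` the carbon C9 carries the ethyl ester group and is triply bonded to N3, which bears a formal positive charge; N3 is singly bonded to O8, which bears the formal negative charge. In `COC[CH:1]=[CH2:2]` the carbon C1 carries the methoxymethyl group and is doubly bonded to the methylene end C2.

Now read the product, `CCOC(=O)[C:9]1=[N:3][O:8][CH2:2][C@H:1]1COC`. C9 is joined to C1, and O8 is joined to C2, so a ring of five atoms has closed: C9, N3, O8, C2 and C1. Two bonds form. C9-C1 is a new bond between two carbons, and O8-C2 is a new bond between oxygen and carbon. The bond C9-N3 drops to a double bond. The bond C1-C2 drops to a single bond. C1 becomes a stereocentre, and the formal charges on N3 and O8 are gone. At the transition state the reacting atoms form a ring of five atoms.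

That leaves the questions the drawing cannot answer. How does the energy run along the path? Where on it does the transition state come? How far apart are the bonding atoms at a given point? Does the path run in one go or in parts?

Two conventions are needed for this. For the energies: energies are given in electronic energy at B3LYP-D3(BJ)/def2-SVP in the gas phase, unless something else is named, and a barrier is counted from the complex of the two partners. For the bonds: bond orders are Wiberg bond orders in the IAO basis.

Look at the beginning of the stretch, and there at the two gaps that must close, the one from C9 to C1 and the one from O8 to C2. In the calculation, at 2% of the stretch of the path in which the bonds change the electronic energy at B3LYP-D3(BJ)/def2-SVP in the gas phase is 9.6 kcal/mol above the complex of the two partners, with C9-C1 at 2.55 Å (bond order 0.06), O8-C2 at 2.66 Å (0.05).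

Next, the place of the saddle point. Along the computed path, the transition state comes at 34% of the stretch of the path in which the bonds change. To put a word on that place, judged by how far the bond changes have come, the transition state is early.

How does each of the two new bonds proceed? For the carbon-carbon bond, C9-C1 reaches half of its change at 46% of the stretch of the path in which the bonds change. For the bond to oxygen, O8-C2 reaches half of its change at 56% of that stretch. As for the form of the whole course, the path runs in one stage.

Now move on past the saddle point toward the product side, and look again at the same two distances and their bond orders, as well as at the sign of the energy. There, at 74% of the stretch of the path in which the bonds change the electronic energy at B3LYP-D3(BJ)/def2-SVP in the gas phase is 6.1 kcal/mol below the complex of the two partners, with C9-C1 at 1.69 Å (bond order 0.84), O8-C2 at 1.97 Å (0.65).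

What remains is your question about the height of the hill. The path's own level yields a barrier in electronic energy above the complex of the two partners at B3LYP-D3(BJ)/def2-SVP in the gas phase that comes to 15.5 kcal/mol. A second energy evaluation on the same geometries has a barrier in electronic energy above the complex of the two partners at ωB97M-V/def2-TZVP//B3LYP-D3(BJ)/def2-SVP in the gas phase that comes to 17.8 kcal/mol.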